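Two carbon-carbon bonds have to be made in `FC(F)(F)/[CH:6]=[CH:1]/[CH:3]=[CH2:2].O=[N+]([O-])[C:9]1=[CH:4]CCC1>>O=[N+]([O-])[C@@:9]12CCC[C@@H:4]1[CH2:2][CH:3]=[CH:1][C@@H:6]2C(F)(F)F`: C2-C4 and C6-C9. No bond breaks outright. In the same step C2-C3, C1-C6 and C4-C9 each drop to a single bond, and C3-C1 rises to a double bond. The diene runs from C6, which carries the trifluoromethyl group, through C1 and C3 to the methylene end C2. On the other partner C9 carries the nitro group and C4 carries a hydrogen, and both atoms belong to a five-membered ring. C2 joins C4 and C6 joins C9, so a new six-membered ring closes through C2, C3, C1, C6, C9 and C4. That ring shares C4-C9 with the five-membered ring and keeps a double bond at C3-C1. The step drawn here, read from left to right, is a Diels-Alder reaction. The ring that holds the reacting double bond sits under the diene's two inner atoms, and the group on that ring's reacting carbon points away from them.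

How high is the barrier of this step? The word hides a choice of zero and of method, and each choice has to be named before a number means anything. Here the level is ωB97M-V/def2-TZVP//B3LYP-D3(BJ)/def2-SVP in the gas phase, energies are told in electronic energy and a barrier is measured from the separated molecules, save where something else is named. The calculation gives a barrier that comes to 18.1 kcal/mol in electronic energy above the separated molecules at ωB97M-V/def2-TZVP//B3LYP-D3(BJ)/def2-SVP in the gas phase.

Where does the count start? The same saddle point has a second starting point. From it the step shows a barrier that comes to 22.3 kcal/mol in electronic energy above the complex of the two partners at ωB97M-V/def2-TZVP//B3LYP-D3(BJ)/def2-SVP in the gas phase.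

How far apart do the two starting points lie? Counted from the complex of the two partners the barrier in electronic energy at B3LYP-D3(BJ)/def2-SVP in the gas phase is 7.3 kcal/mol higher than counted from the separated molecules. Keep basis-set superposition in mind: with a double-zeta basis, partners that sit close use each other's basis functions, so the complex and the saddle point both come out a few kcal/mol too low relative to the separated molecules.

What happens to the number when the geometries stay as they are and only the method for the energy changes? On the geometries optimised at B3LYP-D3(BJ)/def2-SVP, the saddle point's and those of the minima on both sides, the barrier in electronic energy above the separated molecules in the gas phase comes to 9.4 kcal/mol at B3LYP-D3(BJ)/def2-SVP, 17.4 kcal/mol at M06-2X/def2-TZVP, 17.1 kcal/mol at ωB97X-D/6-311+G(d,p) and 18.1 kcal/mol at ωB97M-V/def2-TZVP. How far has each of two of these values moved from the value at the geometry's own level? In one comparison, in electronic energy in the gas phase, the change from B3LYP-D3(BJ)/def2-SVP to M06-2X/def2-TZVP//B3LYP-D3(BJ)/def2-SVP raises the barrier, counted from the separated molecules, by 8.0 kcal/mol. In the other, in electronic energy in the gas phase, the change from B3LYP-D3(BJ)/def2-SVP to ωB97X-D/6-311+G(d,p)//B3LYP-D3(BJ)/def2-SVP raises the barrier, counted from the separated molecules, by 7.7 kcal/mol.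

One question on the surroundings remains: how far does a continuum around the molecules move the number? The calculation has two solvents, each in two continuum models. For one solvent, going from the gas phase to a conductor-like polarizable continuum model of acetonitrile at B3LYP-D3(BJ)/def2-SVP, in electronic energy, moves the barrier, counted from the separated molecules, by 0.5 kcal/mol: the two values count as about the same, and going from the gas phase to the SMD (solvation model based on density) continuum model of acetonitrile at B3LYP-D3(BJ)/def2-SVP, in electronic energy, moves the barrier, counted from the separated molecules, by 0.8 kcal/mol: the two values count as about the same. For the other solvent, going from the gas phase to a conductor-like polarizable continuum model of toluene at B3LYP-D3(BJ)/def2-SVP, in electronic energy, moves the barrier, counted from the separated molecules, by 0.4 kcal/mol: the two values count as about the same, while going from the gas phase to the SMD (solvation model based on density) continuum model of toluene at B3LYP-D3(BJ)/def2-SVP, in electronic energy, raises the barrier, counted from the separated molecules, by 1.6 kcal/mol.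

Where does the step lead, once C2-C4 and C6-C9 stand? The step has a reaction energy of -39.1 kcal/mol in electronic energy between the minima at the two ends of the path at ωB97M-V/def2-TZVP//B3LYP-D3(BJ)/def2-SVP in the gas phase. The path shows a reaction energy of -35.4 kcal/mol in electronic energy between the minima at the two ends of the path at B3LYP-D3(BJ)/def2-SVP in the gas phase.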